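In `COC[C:2]1=[CH:3][CH:7]=[CH:6][CH2:4][S:5]1>>COC[C:2](/[CH:3]=[CH:7]\[CH:6]=[CH2:4])=[S:5]`, a methoxymethyl group sits on C2, and C2 is bonded to S5 and C3. The ring of the reactant has six members, one of them sulfur. S5 has two neighbours in that ring: C2, which carries the side chain and a double bond to C3, and the methylene carbon C4. C6 and C7 share the other ring double bond.

The step drawn here, read from left to right, is a six-electron ring opening of a 2H-thiopyran, in which the bond from sulfur to the saturated ring carbon breaks, to an open-chain thiocarbonyl compound with a cis middle double bond.

As drawn, S5-C4 breaks. S5-C2 rises to a double bond, C4-C6 rises to a double bond, and C7-C3 rises to a double bond. C6-C7 drops to a single bond, and C3-C2 drops to a single bond.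

What would one expect from these structures? One concerted motion through a single transition state should carry the ring open, with S5-C4 stretching. The forecaster reasoned that the ring would give up a carbon-sulfur single bond for a weak carbon-sulfur double bond. It reasoned that the open chain would gain only a conjugated diene and some conjugation of the thiocarbonyl group. The forecaster concluded that the ring would be the more stable side and that the opening would run uphill. The transition state should then resemble the product, with S5-C4 largely broken. Therefore the forecaster expected a late transition state. The forecaster reasoned that the methoxymethyl group would leave the barrier where an unsubstituted ring would put it. The weak carbon-sulfur single bond and the help of the diene should keep the barrier below that of purely carbocyclic openings. The uphill reaction energy should hold it up.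

Now the path, starting from the ring. Here the level is B3LYP-D3(BJ)/def2-SVP in the gas phase, energies are told in electronic energy and a barrier is measured from the minimum at the reactant end of the path, save where something else is named. The bond orders are of Wiberg's kind, in the IAO basis. The bond to watch is S5-C4.

The point at 2% of the stretch of the path in which the bonds change has an electronic energy at B3LYP-D3(BJ)/def2-SVP in the gas phase of 6.2 kcal/mol above the minimum at the reactant end of the path, with 1.95 Å for S5-C4 (bond order 0.94).

C4 and S5 are the atoms to look at once more. The point at 51% of that stretch has an energy of 22.5 kcal/mol, with 2.41 Å for S5-C4 (bond order 0.56).

The point at 51% of that stretch is not the path's end: its energy stands 2.8 kcal/mol above the minimum at the product end of the path. The step carries a reaction energy that comes to 19.7 kcal/mol between the minima at the two ends of the path, in electronic energy at B3LYP-D3(BJ)/def2-SVP in the gas phase.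

Where does the transition state lie? The transition state lies at 71% of the stretch of the path in which the bonds change. The blind forecast that the transition state would be late holds: judged by how far the bond change has come at the transition state, 75% (under 40% early, over 60% late), the transition state is late; the per cent of the stretch says where it lies on the way, which is another measure.

As to the shape of the path, the blind forecast that the path would run in one stage holds: the path has a single stage.

How high is the climb? The calculation gives a barrier that comes to 32.0 kcal/mol above the minimum at the reactant end of the path, in electronic energy at ωB97M-V/def2-TZVP//B3LYP-D3(BJ)/def2-SVP in the gas phase. The path itself shows a barrier that comes to 24.2 kcal/mol above the minimum at the reactant end of the path, in electronic energy at B3LYP-D3(BJ)/def2-SVP in the gas phase. The blind forecast of 31.0 kcal/mol for the barrier in electronic energy above the minimum at the reactant end of the path at B3LYP-D3(BJ)/def2-SVP in the gas phase lies 6.8 kcal/mol over the calculated value.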